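In `C[O:6][C:9](C)(C)[C@H:4](C)[OH:3]>>C[O:6][C@H:4](C)[C:9](C)(C)[OH:3]` the bonds to be made are C9-O3 and C4-O6, and the bonds to be broken are C9-O6 and C4-O3. The bonds that change in this step: two carbon-oxygen bonds form and two carbon-oxygen bonds break; the members of its class, steps that start from one molecule, drawn from two public data sets and recomputed here, share this pattern. Membership goes by the changing bonds and by which of them share an atom, not by what else the molecule bears; the largest member has 9 non-hydrogen atoms. The reactant is a neutral open-chain molecule of six carbons, with no ring and no multiple bond. C9 bears no hydrogen: its four neighbours are two methyl groups, C4 and O6. O6 carries a methyl group and is the oxygen of a methoxy group. C4 bears one hydrogen, one methyl group, C9 and the hydroxyl oxygen O3, and it is the one stereocentre as drawn. Each oxygen gives up its bond to one of the two reacting carbons and takes up a bond to the other. In the product the new bond C9-O3 puts the hydroxyl group on C9, beside its two methyl groups, and the new bond C4-O6 puts the methoxy group on C4, beside its hydrogen and its methyl group. The ring of the reacting atoms at the saddle point has four atoms: C9, O3, C4 and O6. Electronic energies in the gas phase, barriers from the minimum at the reactant end of the path; both levels on geometries from B3LYP-D3(BJ)/def2-SVP. +3.3 kcal/mol: by so much this step's barrier moves from B3LYP-D3(BJ)/def2-SVP, 77.8 kcal/mol, to ωB97M-V/def2-TZVP, 81.1 kcal/mol. That move has a median of +3.4 kcal/mol in its class (127 steps computed alike) and runs from +0.9 kcal/mol to +5.3 kcal/mol in eight of ten: this step lies inside that span. For a next step computed alike expect the barrier at ωB97M-V/def2-TZVP within 2.5 kcal/mol of its barrier at B3LYP-D3(BJ)/def2-SVP plus the class's median: the sum lay that near in eight of ten or more of the steps counted. Left as it stands, this step's 77.8 kcal/mol at B3LYP-D3(BJ)/def2-SVP lies 3.3 kcal/mol from its barrier at ωB97M-V/def2-TZVP; with the median added the sum reads 81.2 kcal/mol and misses by 0.1 kcal/mol: within the allowance. This step belongs to the 127 steps counted.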